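How high is the barrier when this copper complex passes its boron to the alkene it holds? The step is this one: `[Cu:5]<-1(<-[CH2:1]=[CH:2]1CSc1nncc2c(ncn21)CC)([B:4]1OCCO1)<-[C:3]1N(C)C(=C(C)N1C)C>>[Cu:5](<-[C:3]1N(C(C)=C(C)N1C)C)[C@H:2]([CH2:1][B:4]1OCCO1)CSc1n2c(c(nc2)CC)cnn1`. The step is the shift of a boryl group from copper to the end carbon of a bound alkene. As drawn, C1-B4 forms, and Cu5-B4 and Cu5-C1 break. In the starting complex Cu5 bears a tetramethyl imidazolylidene carbene and a boryl group. A methylene on C2 leads through sulfur to a six-membered ring with three nitrogens, fused to a five-membered ring that bears an ethyl group, and B4 sits in a five-membered ring with two oxygens. A neural network potential named OrbMol v2 provided coordinates and energies. All three forms discussed below rest on that one source. OrbMol v2 imitates ωB97M-V/def2-TZVPD; a small network trained at this level on like steps corrected geometries and energies alike. The complex was taken as a singlet throughout.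

The forecaster, given the drawing, the kind of step and a note on the starting form but no number, reasoned that the strongly donating carbene pushed electron density through copper into the boryl group, leaving Cu5-B4 electron-rich and fairly long while boron kept an empty orbital open to the terminal carbon of the alkene. It judged the alkene weakly held, mostly by back-donation, so that little had to be given up on the way to the saddle point. It pictured a four-centred, nearly planar shift of boron onto the unhindered C1, leaving copper on C2, with the oxygens on boron damping its acidity and the five-membered diolate ring adding little hindrance. The sulfur-bearing methylene on C2 seemed mildly electron-withdrawing, a help to the growing carbon-copper bond, though it added some crowding, and the forecaster placed the barrier near that of a simple terminal alkene, perhaps a little under it. With so exothermic a step it set the saddle point early to intermediate, with Cu5-B4 stretched only in part and C1 still far from B4. For the product it weighed a strong carbon-boron sigma bond and a two-coordinate, nearly linear alkyl copper against the lost pi bond, with a possible contact between sulfur and copper adding a little.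

Counting starts at the first minimum, with gas-phase electronic energy. The computation finds an activation barrier of 8.2 kcal/mol. A single starting conformer underlies the barrier. For the barrier the guess stood at 10.0 kcal/mol, 1.8 kcal/mol too high. Counted from the start, the final form is 30.1 kcal/mol lower. The guess of -26.0 kcal/mol for end minus start ended up 4.1 kcal/mol too high.

The lengths complete the account. Cu5-B4 is 2.04 Å in the reactant form and 2.04 Å at the transition state. On Cu5-B4 in the transition structure the forecaster offered 2.17 Å, which is 0.13 Å too long. At the transition state Cu5-C1 measures 1.96 Å; it is 2.04 Å in the reactant form and 2.88 Å in the product form. Cu5-C2 passes from 2.10 Å through 2.04 Å at the transition state to 1.96 Å. C2-C1 is 1.38 Å in the reactant form, 1.47 Å at the saddle and 1.54 Å in the product form. Cu5-C3 passes from 1.98 Å in the reactant form to 1.91 Å in the transition state and to 1.93 Å in the product form. C1-B4 is 1.56 Å in the product form. The saddle-point length of C1-B4 is left out, as the method fixes it less well. The direction of addition was set by the drawing and not found by the calculation, and the direction with Cu5 on C1 is not told here.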